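A charged pair that could cancel: the forecaster thought of that on seeing the structures. I write the reactant down, `[H]/N=[C:3](\C)[N+:9]([N-:7]C)=[C:4](C)C`, and the product, `[H]/N=[C:3](\C)[N:7](C)[N:9]=[C:4](C)C`. I read them myself. In the reactant C3 is bonded to N9. N9 bears the positive formal charge and is doubly bonded to C4. Its neighbour N7 bears the negative formal charge and a methyl group. In the product C3 is bonded to N7, and both nitrogens are drawn neutral. So N7-C3 forms and C3-N9 breaks. N7, C3 and N9 make a ring of three atoms at the transition state.

Now the forecast, step by step. The forecaster reasoned that the carbon group shifts from one nitrogen to the next, and it reasoned that the loss of the charge separation drives this. It expected a large release of energy. The forecaster argued that the unsaturated carbon could hold on to both nitrogens at once in the bridge. That should ease the shift, in the forecaster's view. The forecaster judged the negative nitrogen to be a good nucleophile toward that carbon. Against this, the forecaster pictured acute angles in the small ring, so it expected a price in the barrier. From the expected release of energy the forecaster inferred a transition state close to the reactant. The old bond should then be stretched only somewhat, and the new bond should still be long. The forecaster assumed a short nitrogen-nitrogen side in the bridge, and it guessed the two lengths from that.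

I turn to the calculation, geometry at the saddle point to begin with. It gives lengths of 1.69 Å for N7-C3 and 1.54 Å for C3-N9 at the transition state. Next I want to know how much bonding stands behind those lengths. A word on the terms: the bond orders are of Wiberg's kind, in the IAO basis and the charges are IAO charges, at B3LYP-D3(BJ)/def2-SVP on the data set's geometries. The calculation gives N7-C3 with a bond order of 0.56 at the transition state and C3-N9 with a bond order of 0.70. On how far each has come: N7-C3 has made 50% of its change in bond order, and C3-N9 has made 23% of its change in bond order. On the pair: on average the two forming and breaking bonds stand at 36% of their change in bond order. The neighbouring double bond is the third item, and the calculation gives C4-N9 with a bond order of 1.62. The charges there come out as -0.26 e on N7, 0.32 e on C3 and 0.01 e on N9.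

Now I need energies. The convention: unless something else is named, an energy here is an electronic energy at B3LYP-D3/TZVP in the gas phase, and a barrier is counted from the reactant as the data set optimised it on its own. The saddle point and the energies, at B3LYP-D3/TZVP, come from the RGD1 data set, which assigned the saddle point to this reaction with a trained classifier and reports no path followed from it at a DFT level; ours, on the data set's geometries, are the bond orders and charges, at B3LYP-D3(BJ)/def2-SVP. The calculation gives a 22.8 kcal/mol barrier in electronic energy at B3LYP-D3/TZVP in the gas phase (above the reactant as the data set optimised it on its own). Between the two sides it gives a -33.5 kcal/mol reaction energy in electronic energy at B3LYP-D3/TZVP in the gas phase (between the molecules of the two sides, each as the data set optimised it on its own). For the way back it gives a reverse barrier in electronic energy at B3LYP-D3/TZVP in the gas phase (above the product as the data set optimised it on its own) that comes to 56.2 kcal/mol.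

I go through the items one at a time. On the barrier: the blind forecast of 31.0 kcal/mol for the barrier in electronic energy at B3LYP-D3/TZVP in the gas phase (above the reactant as the data set optimised it on its own) was 8.2 kcal/mol too high. On the new bond: the blind forecast of 2.05 Å for N7-C3 at the transition state was 0.36 Å too long. On the old bond: the forecast of 1.85 Å for C3-N9 was 0.31 Å too long. On the position of the transition state: the blind forecast that the transition state would be early holds: the saddle point is early.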